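`C[O:8][C:2](=O)[NH:6][CH2:9]O`

One bond has to be made, C9-O8, and two have to be broken, C9-N6 and C2-O8, in the step `C[O:8][C:2](=O)[NH:6][CH2:9]O>>C[O:8][CH2:9]O.O=[C:2]=[NH:6]`. Steps of two public data sets, computed anew, with the same pattern of forming, breaking and order-changing bonds between the same elements make up its class.

The reactant `C[O:8][C:2](=O)[NH:6][CH2:9]O` is a methyl carbamate with a hydroxymethyl group on its nitrogen. Read along the chain: a methyl group sits on O8, O8 is bonded to the carbonyl carbon C2, C2 is bonded to N6, and N6 is bonded to the methylene carbon C9, which carries a hydroxyl group. C2 has three heteroatoms on it: O8, the carbonyl oxygen and N6. N6 bears one hydrogen beside its bonds to C2 and C9. The molecule is an open chain, with no ring in it as drawn.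

The methoxy oxygen O8 leaves the carbonyl carbon and ends up on the methylene carbon. C9-N6 breaks and C9-O8 forms. C2-O8 breaks and N6-C2 rises to a double bond. The reacting atoms are C9, N6, C2 and O8, and at the saddle point they form a ring of four atoms. The hydroxyl group on C9, the methyl group on O8, the carbonyl oxygen on C2 and the hydrogen on N6 take part in no bond change.

One molecule goes in and two come out. One product, `C[O:8][CH2:9]O`, is methoxymethanol: C9 now bears a methoxy group and a hydroxyl group. The other, `[NH:6]=[C:2]=O`, is isocyanic acid: C2 now bears two double bonds, one to its oxygen and one to N6.

On geometries from B3LYP-D3(BJ)/def2-SVP throughout: electronic energies in the gas phase, with barriers from the minimum at the reactant end of the path. From B3LYP/def2-SVP to B3LYP-D3(BJ)/def2-SVP this step's barrier goes from 81.8 kcal/mol to 81.0 kcal/mol: by -0.8 kcal/mol. Among the 143 steps of its class computed alike the median move is -0.3 kcal/mol; between -1.0 kcal/mol and +0.3 kcal/mol lie eight of ten: this step lies inside that span. Between B3LYP/def2-SVP and B3LYP-D3(BJ)/def2-SVP the class's median move is small, -0.3 kcal/mol: on a next step of this class computed alike it is the allowance that counts: 0.7 kcal/mol around the barrier at B3LYP/def2-SVP with the median added, as in eight of ten or more of these steps. For this step the sum is 81.5 kcal/mol and the barrier at B3LYP-D3(BJ)/def2-SVP 81.0 kcal/mol: 0.5 kcal/mol apart, within the allowance; with nothing added the two barriers lie 0.8 kcal/mol apart; this step is itself among the 143 steps counted.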